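Notes to self on this step. The forecaster could see the structures, the list of changing bonds, the level and the medium. It could see nothing of the calculation itself: no geometry of the saddle point and no energy.

The reaction as drawn is `[H]/N=C(/C[N:5](N)[CH:8](C)[CH3:1])[C:6]#[N:3]>>C[CH:8]=[CH2:1].[H]/N=C1/C[N:5](N)/[C:6]1=[N:3]/[H]`. In the reactant `[H]/N=C(\[C:6]#[N:3])C[N:5](N)[CH:8](C)[CH3:1]`, N5 carries an amino group, an isopropyl group through C8, and a methylene group. That methylene group is bonded to the imine carbon, which bears the cyano group C6-N3. C1 is one methyl carbon of the isopropyl group and H1 is one of its hydrogens. Between reactant and products, C1-H1 breaks and C8-N5 breaks, while N3-H1 forms and N5-C6 forms. In the products C8-C1 is drawn as the double bond of propene, `[CH2:1]=[CH:8]C`, and C6-N3 is drawn as an imine double bond. N5-C6 closes a ring of four atoms in `[H]/N=C1/C[N:5](N)/[C:6]1=[N:3]/[H]`. The reacting atoms H1, C1, C8, N5, C6 and N3 make a ring of six at the saddle point.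

Now the forecast. The forecaster reasoned that attack of N5 on the cyano carbon would be costly, since the triple bond would have to bend and give up pi character. It reasoned that closing a small ring with two exocyclic imine groups would push the product above the reactant in energy. The forecaster thought the departing propene would keep the step from being prohibitive. From the energy cost of the reaction the forecaster inferred a late transition state. It therefore expected C8-N5 to be stretched a good deal and N5-C6 to be well developed there, with a high barrier.

Next, the saddle point itself. The geometry shows 1.53 Å for N5-C6 and 1.35 Å for N3-H1 and 1.37 Å for C1-H1 and 2.01 Å for C8-N5 at the transition state. For reading how much each bond has changed: the bond orders are of Wiberg's kind, in the IAO basis and the charges are IAO charges, at B3LYP-D3(BJ)/def2-SVP on the data set's geometries. On the two forming bonds: the bond order of N5-C6 at the transition state, 0.82, is larger than that of N3-H1, 0.42. On the two breaking bonds: the bond order of C1-H1 at the transition state, 0.46, and that of C8-N5, 0.44, are about the same. For the ring closure, N5-C6 has made 72% of its change in bond order at the transition state, and N5-C6 is further along than C1-H1 at the transition state. Over all four, on average the four forming and breaking bonds stand at 56% of their change in bond order at the transition state. The two bonds that only change order appear as C6-N3 with a bond order of 2.04 and C8-C1 with a bond order of 1.32.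

Then the energies, with the convention noted once: energies are given in electronic energy at B3LYP-D3/TZVP in the gas phase, unless something else is named, and a barrier is counted from the reactant as the data set optimised it on its own. The saddle point and the energies, at B3LYP-D3/TZVP, come from the RGD1 data set, which assigned the saddle point to this reaction with a trained classifier and reports no path followed from it at a DFT level; ours, on the data set's geometries, are the bond orders and charges, at B3LYP-D3(BJ)/def2-SVP. The calculation gives a 75.7 kcal/mol barrier in electronic energy at B3LYP-D3/TZVP in the gas phase (above the reactant as the data set optimised it on its own). For the two sides it gives a reaction energy in electronic energy at B3LYP-D3/TZVP in the gas phase (between the molecules of the two sides, each as the data set optimised it on its own) that comes to 26.4 kcal/mol. For the back reaction it gives a reverse barrier of 49.3 kcal/mol in electronic energy at B3LYP-D3/TZVP in the gas phase (above the separate products, each as the data set optimised it on its own).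

Verdicts, item by item. On the ring-closing bond: the blind forecast of 1.80 Å for N5-C6 at the transition state came out 0.27 Å too long. On the bond to the isopropyl carbon: the forecast of 2.10 Å for C8-N5 came out 0.09 Å too long, which counts as a hit. On the position of the saddle point: the blind forecast that the transition state would be late does not hold: the saddle point is central. On the height: the blind forecast of 48.0 kcal/mol for the barrier in electronic energy at B3LYP-D3/TZVP in the gas phase (above the reactant as the data set optimised it on its own) came out 27.7 kcal/mol too low.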